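I start with what is drawn. The diene is `C[C:9]1=[CH:6][CH:5]=[CH:8]C1`, a five-membered ring. C9 carries a methyl group and C8 carries a hydrogen. The partner is `C[CH:3]=[O:1]`, with a methyl group and a hydrogen on C3 and nothing on O1. The product is `C[C@H]1O[C@@]2(C)C=C[C@@H]1C2`.

I commit to the bonds. C8-C3 forms. C9-O1 forms. C5-C6 rises to a double bond. C8-C5 drops to a single bond, C6-C9 drops to a single bond, and C3-O1 drops to a single bond. The reacting atoms make a ring of six atoms at the saddle point, and the approach is endo.

How high, judged by eye? The forecaster reasoned that a plain aldehyde should be a poor partner for a diene that bears only a methyl group. It reasoned that the carbonyl pi bond would be reluctant to open. The forecaster thought the five-membered diene would need little reshaping, so the climb should stay short of extreme. For the reaction energy the forecaster argued that two pi bonds would be traded for two sigma bonds, but that the carbonyl pi bond given up and the bridged ether made should keep the release moderate.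

Now I need a convention: what follows is electronic energy at ωB97M-V/def2-TZVP on geometries from B3LYP-D3(BJ)/def2-SVP in the gas phase wherever nothing else is named, with each barrier counted from the separated molecules. For this saddle point I get a barrier in electronic energy above the separated molecules at ωB97M-V/def2-TZVP//B3LYP-D3(BJ)/def2-SVP in the gas phase that comes to 18.3 kcal/mol. The blind forecast of 26.0 kcal/mol for the barrier in electronic energy above the separated molecules at ωB97M-V/def2-TZVP//B3LYP-D3(BJ)/def2-SVP in the gas phase came out 7.7 kcal/mol too high. On the far side of the step, the blind forecast of -14.0 kcal/mol for the reaction energy in electronic energy between the separate, relaxed molecules of the two sides at ωB97M-V/def2-TZVP//B3LYP-D3(BJ)/def2-SVP in the gas phase came out 1.0 kcal/mol too low, which counts as a hit.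

Next I change the kind of energy, one at a time. Zero-point energy comes in: going from electronic energy to electronic energy with zero-point energy at B3LYP-D3(BJ)/def2-SVP in the gas phase raises the barrier, counted from the separated molecules, by 2.5 kcal/mol. Then enthalpy: going from electronic energy to enthalpy at B3LYP-D3(BJ)/def2-SVP in the gas phase raises the barrier, counted from the separated molecules, by 1.4 kcal/mol. The free energy of activation is the free-energy difference between the saddle point and the starting molecules, thermal and entropic terms included. In that kind, going from electronic energy to free energy (harmonic, 1 atm) at B3LYP-D3(BJ)/def2-SVP in the gas phase raises the barrier, counted from the separated molecules, by 15.6 kcal/mol.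

I keep the geometries and swap the level: the barrier in electronic energy above the separated molecules in the gas phase, always with the saddle point and the minima on both sides as optimised at B3LYP-D3(BJ)/def2-SVP, comes to 15.0 kcal/mol at B3LYP-D3(BJ)/def2-SVP, 15.7 kcal/mol at M06-2X/6-31G(d), 14.6 kcal/mol at PBE0-D3(BJ)/def2-TZVP, 20.7 kcal/mol at ωB97X-D/def2-TZVP and 18.3 kcal/mol at ωB97M-V/def2-TZVP.

I add a medium. Going from the gas phase to the SMD (solvation model based on density) continuum model of toluene at B3LYP-D3(BJ)/def2-SVP, in electronic energy, raises the barrier, counted from the separated molecules, by 1.6 kcal/mol. Going from the gas phase to the SMD (solvation model based on density) continuum model of acetonitrile at B3LYP-D3(BJ)/def2-SVP, in electronic energy, raises the barrier, counted from the separated molecules, by 2.0 kcal/mol.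

With the low modes treated and the standard state changed, I end at a barrier in free energy (low modes after Grimme, 1 M) above the separated molecules at ωB97M-V/def2-TZVP//B3LYP-D3(BJ)/def2-SVP in the gas phase that comes to 32.0 kcal/mol.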